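The cyclobutyl member: `C1CC([CH2:4]/[CH:6]=[CH:8]\[CH:5]=[CH:10]/[CH:11]=[CH2:3])C1>>C1CC(/[CH:4]=[CH:6]/[CH:8]=[CH:5]\[CH:10]=[CH:11]/[CH3:3])C1`

The 4-cyanophenyl member: `N#Cc1ccc([CH2:4]/[CH:6]=[CH:8]\[CH:5]=[CH:10]/[CH:11]=[CH2:3])cc1>>N#Cc1ccc(/[CH:4]=[CH:6]/[CH:8]=[CH:5]\[CH:10]=[CH:11]/[CH3:3])cc1`

Read from left to right, both reactions drawn here are of one class: each is a [1,7]-sigmatropic hydrogen shift.

The reacting chain is the same in both: seven carbon atoms in the sequence C4, C6, C8, C5, C10, C11, C3, with double bonds drawn at C6-C8, C5-C10 and C11-C3. Each reactant is thus a triene. C3 is its terminal methylene end, and C4 is a saturated methylene carbon at the other end, bearing H4 and one further hydrogen.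

In both reactions the H4-C4 bond breaks and the H4-C3 bond forms. In the same step, C4-C6, C8-C5 and C10-C11 each rise to a double bond, and C6-C8, C5-C10 and C11-C3 each drop to a single bond.

The one group that is changed is the substituent on C4. In the cyclobutyl member it is a saturated four-membered carbon ring, attached through one ring carbon. In the 4-cyanophenyl member it is a benzene ring, attached through one ring carbon and bearing a cyano group at the para position. Either group stands directly on an atom that loses a bond, C4, and none of its own bonds forms or breaks.

Each product is again a triene, with the group now on the alkene carbon C4 and a methyl group at C3.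

The energies in both media rest on the geometries optimised in the gas phase; the barriers are given in electronic energy, all of them at B3LYP-D3(BJ)/def2-SVP; a gap is called only where it is larger than 1.0 kcal/mol; both members' barriers are counted from the reactant at its lowest located minimum.

In the gas phase the calculation gives 20.7 kcal/mol for the cyclobutyl member and 17.9 kcal/mol for the 4-cyanophenyl member; the 4-cyanophenyl member's is the lower by 2.8 kcal/mol.

The cyclobutyl member comes to a barrier of 21.1 kcal/mol in a conductor-like polarizable continuum model of toluene, the 4-cyanophenyl member to one of 18.3 kcal/mol; the 4-cyanophenyl member's is the lower by 2.8 kcal/mol.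

Going from the gas phase to the conductor-like model of toluene, the barrier of the cyclobutyl member moves by +0.4 kcal/mol, that of the 4-cyanophenyl member by +0.4 kcal/mol; the gap, the 4-cyanophenyl member's barrier less the cyclobutyl member's, stays at -2.8 kcal/mol: unchanged to the tenth.

With 164 pairs of 66 reactions of this class counted, the same change of medium moves a barrier by 0.3 kcal/mol in the median and a pair's gap by 0.1 kcal/mol, sizes without sign; eight of ten gaps move by 0.3 kcal/mol or less; where the gap is called in the gas phase, in 102 pairs, the order holds in the conductor-like model of toluene in 98, turns in none and is too close to call in 4; this pair is among those counted.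

Turning to a further pair of the class, the gap in the gas phase carries over to the conductor-like model of toluene as it is, within 0.3 kcal/mol in eight cases of ten; a single barrier is another matter: its median move, 0.3 kcal/mol, is at least twice the gap's, 0.1 kcal/mol; what is counted is what the change of medium does to a pair's gap, not the error of the continuum model.

Here the gap moves by 0.0 kcal/mol, which is within the allowance of 0.3 kcal/mol; the order of the two holds, with the 4-cyanophenyl member the lower in the gas phase as in the conductor-like model of toluene.

How often such an estimate holds was counted on some computed cases of the class; for further cases it may hold less often.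

The gas-phase barriers are better taken from ωB97M-V/def2-TZVP, which on the same geometries gives 26.9 kcal/mol for the cyclobutyl member and 24.9 kcal/mol for the 4-cyanophenyl member.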